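`[CH:6]#[N+:9][S-:5].CS[CH:3]=[CH2:4]>>CS[C@H:3]1[CH:6]=[N:9][S:5][CH2:4]1`

`COC[C:6]#[N+:9][S-:5].CS[CH:3]=[CH2:4]>>COC[C:6]1=[N:9][S:5][CH2:4][C@@H:3]1SC`

The two reactions drawn here belong to one class: read from left to right, each is a 1,3-dipolar cycloaddition of a nitrile sulfide to an alkene.

Same in both: the alkene partner, methyl vinyl sulfide, and the way the nitrile sulfide unit adds across it. In the dipole, C6 is triply bonded to N9, which carries the formal plus charge, and N9 is bonded to S5, which carries the formal minus charge. In the alkene, C3 bears the methylsulfanyl group and C4 is the methylene end. Two bonds form in each reaction: C6-C3 and S5-C4. Nothing is drawn as breaking. C3-C4 drops to a single bond, and C6-N9 is drawn triple in the dipole and double in the product. The one change sits on C6: the hydrogen member has a hydrogen there, and the methoxymethyl member has a methoxymethyl group, joined to C6 through its methylene carbon. That puts the group directly on an atom that gains a bond. Each product is a neutral five-membered ring of three carbons, one nitrogen and one sulfur, with the nitrogen and sulfur adjacent. In both products, the methylsulfanyl group stays on C3, next to C6, and the group from the dipole stays on C6.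

Each structure is the one optimised at B3LYP-D3(BJ)/def2-SVP, whatever the level of its energy; the zero of both barriers is the separated molecules; two barriers that lie 1.0 kcal/mol or less apart count as too close to call; the kind of energy and the medium stay the same throughout: electronic energy, in the gas phase.

At B3LYP-D3(BJ)/def2-SVP the barrier is 5.9 kcal/mol for the hydrogen member and 4.3 kcal/mol for the methoxymethyl member, a gap of 1.6 kcal/mol with the methoxymethyl member as the lower.

At B3LYP-D3(BJ)/def2-TZVP the calculation gives 8.3 kcal/mol for the hydrogen member and 7.7 kcal/mol for the methoxymethyl member: 0.6 kcal/mol apart, and so too close to call.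

Going from B3LYP-D3(BJ)/def2-SVP to B3LYP-D3(BJ)/def2-TZVP, the barrier of the hydrogen member moves by +2.4 kcal/mol, that of the methoxymethyl member by +3.4 kcal/mol; taken as the methoxymethyl member's barrier less the hydrogen member's, the gap is -1.6 kcal/mol at B3LYP-D3(BJ)/def2-SVP and -0.6 kcal/mol at B3LYP-D3(BJ)/def2-TZVP, a move of 1.0 kcal/mol.

With 522 pairs of 364 reactions of this class counted, the same change of level moves a barrier by 2.7 kcal/mol in the median and a pair's gap by 0.4 kcal/mol, sizes without sign; eight of ten gaps move by 0.8 kcal/mol or less; of the 284 pairs whose gap is called at B3LYP-D3(BJ)/def2-SVP, the order is kept at B3LYP-D3(BJ)/def2-TZVP by 254, turned round by none and too close to call for 30; this pair is among those counted.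

Should a further pair of this class come up, the gap at B3LYP-D3(BJ)/def2-SVP stands for the gap at B3LYP-D3(BJ)/def2-TZVP, give or take 0.8 kcal/mol in eight cases of ten; the barriers themselves move at least twice as far: 2.7 kcal/mol in the median against 0.4 kcal/mol; these numbers leave aside how near either level comes to the truth.

This pair's own move of the gap, 1.0 kcal/mol, lies beyond the 0.8 kcal/mol of eight in ten; and the order that is called at B3LYP-D3(BJ)/def2-SVP cannot be called at B3LYP-D3(BJ)/def2-TZVP.

How often such an estimate holds was counted on some computed cases of the class; for further cases it may hold less often.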